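The bonds to be made and broken are all in the labelled reaction: `C[B:2](C)[O:1][C:4](CC#N)=[CH2:3].[CH2:5]=[O:8]>>C[B:2](C)[O:8][CH2:5][CH2:3][C:4](CC#N)=[O:1]`.

The step drawn here, read from left to right, is an aldol addition of a boron enolate to an aldehyde over a ring of six in which boron passes from the enolate's oxygen to the aldehyde's.

The left side holds two molecules. One is the boron enolate: C4 carries O1, a cyanomethyl group and a double bond to the methylene end, C3. O1 is bonded to B2, which bears two methyl groups. The other molecule is formaldehyde, with two hydrogens on C5 and a double bond from C5 to O8.

The right side holds one open-chain molecule. C4 is now a ketone carbon, double-bonded to O1 and flanked by the cyanomethyl group and C3. From C3 the chain runs to C5 and then to O8, and O8 is bonded to B2. C3 and C5 each carry two hydrogens in this chain.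

New on the product side are C3-C5, between the enolate's methylene end and the carbon of formaldehyde, and B2-O8, between boron and the former aldehyde oxygen. O1-B2 is gone. C4-O1 rises to a double bond, C3-C4 drops to a single bond, and O8-C5 drops to a single bond. B2 has three bonds on each side of the arrow: two to methyl carbons and one to oxygen.

Both levels are run on one set of geometries, from B3LYP-D3(BJ)/def2-SVP; electronic energies in the gas phase are used throughout; reaction energies are differences between the separate, relaxed molecules of the two sides.

From M06-2X/def2-TZVP to ωB97M-V/def2-TZVP this step's reaction energy goes from -34.6 kcal/mol to -34.5 kcal/mol, a shift of +0.1 kcal/mol.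

For this class (54 counted steps), the median shift is -0.7 kcal/mol and eight of ten fall between -1.0 kcal/mol and -0.2 kcal/mol; this step is among those counted and lies over that span.

For a further step in this class, take 0.7 kcal/mol off its reaction energy at M06-2X/def2-TZVP to estimate the one at ωB97M-V/def2-TZVP, usually to within 0.5 kcal/mol, as far as that span reaches from the median; such a margin covers the move from one level to the other and says nothing of the error left at the second.

This step by the rule: -34.6 kcal/mol less 0.7 kcal/mol comes to -35.3 kcal/mol, against -34.5 kcal/mol at ωB97M-V/def2-TZVP; the two values lie 0.8 kcal/mol apart, outside the margin.

How often such an estimate holds was counted on some computed cases of the class; for further cases it may hold less often.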